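Looking at `COC(=O)[C:8]#[N+:2][N-:3]C.O=C(C(F)(F)F)[CH:6]=[CH2:7]>>COC(=O)[C:8]1=[N:2][N:3](C)[CH2:7][C@@H:6]1C(=O)C(F)(F)F`, the forecaster thought at once of a five-membered ring closing across the alkene.

As drawn, from left to right, this step is a 1,3-dipolar cycloaddition of a nitrile imine to an alkene.

Partner A is `C[N-:3][N+:2]#[C:8]C(=O)OC`, which bears N2, N3 and C8, and partner B is `[CH2:7]=[CH:6]C(=O)C(F)(F)F`, which bears C6 and C7.

What do the drawn structures fix? C8 carries the ester group and N3 carries a methyl group. C6 carries the ketone with its trifluoromethyl group, and C7 is the methylene end. Two bonds form, C8-C6 and N3-C7, and C6-C7 drops to a single bond. The new ring holds C8, N2, N3, C7 and C6, and in it C8 is joined to N2 by a double bond.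

How long should the two new contacts be at the transition state? The forecaster reasoned that the trifluoromethyl ketone would polarise the alkene and make C7 the electrophilic end. It thought the terminal position would also be the most open one. The forecaster judged that C8-C6 would join two substituted centres with a weaker orbital match. The nitrogen-carbon distance should therefore be the shorter of the two, and the carbon-carbon distance should stay clearly longer.

How readily should the partners add, and where should the transition state lie? The forecaster reasoned that a reactive, high-energy dipole and a strongly activated alkene should meet with ease. It expected a strongly exothermic step, since two strong sigma bonds should replace one pi bond and a weak dipole system. A large driving force and long forming bonds should give a transition state that looks like the reactants, and the forecaster concluded that it would be early.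

What distances does the optimised geometry hold? The saddle point has C8-C6 measuring 2.41 Å at the transition state, and the forecast of 2.40 Å for C8-C6 turned out 0.01 Å too short, which counts as a hit. At the nitrogen end of the dipole the calculation places N3-C7 measuring 2.30 Å; the forecast of 2.20 Å for N3-C7 turned out 0.10 Å too short, which counts as a hit. The path closes with C8-C6 measuring 1.53 Å at the product end of the path and N3-C7 measuring 1.47 Å.

What about the energies? For these, here the level is ωB97M-V/def2-TZVP//B3LYP-D3(BJ)/def2-SVP in the gas phase, energies are told in electronic energy and a barrier is measured from the separated molecules, save where something else is named. The step as a whole comes out with a -70.6 kcal/mol reaction energy at ωB97M-V/def2-TZVP//B3LYP-D3(BJ)/def2-SVP in the gas phase, in electronic energy, between the separate, relaxed molecules of the two sides. The climb to the saddle point from the pair already in contact is a 7.0 kcal/mol barrier at ωB97M-V/def2-TZVP//B3LYP-D3(BJ)/def2-SVP in the gas phase, in electronic energy, above the complex of the two partners. From the molecules apart, the calculation arrives at a 1.3 kcal/mol barrier at ωB97M-V/def2-TZVP//B3LYP-D3(BJ)/def2-SVP in the gas phase, in electronic energy, above the separated molecules. The blind forecast of 9.0 kcal/mol for the barrier in electronic energy above the separated molecules at ωB97M-V/def2-TZVP//B3LYP-D3(BJ)/def2-SVP in the gas phase turned out 7.7 kcal/mol too high.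

What does it cost to bring each partner into its shape at the saddle point? The electronic distortion energy of partner A at B3LYP-D3(BJ)/def2-SVP in the gas phase, 10.5 kcal/mol, is larger than that of partner B, 2.9 kcal/mol. Set against this stands an electronic interaction energy of -17.8 kcal/mol between the two distorted partners at the transition state at B3LYP-D3(BJ)/def2-SVP in the gas phase.

How far has the electronic change gone at the transition state? By bond order is meant the Wiberg bond order in the IAO basis, by charge the IAO charge, at B3LYP-D3(BJ)/def2-SVP. Between the partners, partner A has given up 0.12 e of charge at the transition state, and partner B has taken up 0.12 e of charge at the transition state. The two forming bonds stand at a bond order of 0.18 for C8-C6 at the transition state and a bond order of 0.25 for N3-C7. The three bonds that give up order carry a bond order of 2.06 for C8-N2, a bond order of 1.62 for C6-C7 and a bond order of 1.50 for N3-N2. Bond by bond, C8-C6 has made 18% of its change in bond order, and N3-C7 has made 24% of its change in bond order. On average the two forming bonds stand at 21% of their change in bond order.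

On the position of the saddle point along the path, the blind forecast that the transition state would be early holds: this is an early transition state.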